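A: Start with what sits on the reacting atoms: `Cc1ccc([C@H:6]([O:1][CH:7]=[CH2:2])[C:3]#[C:5]C)cc1>>Cc1ccc([CH:6]=[C:3]=[C:5](C)[CH2:2][CH:7]=[O:1])cc1`. C6 carries a hydrogen, a phenyl ring with a methyl group at its para position, O1 and the alkyne carbon C3. O1 links C6 to C7, and C7 is double-bonded to the terminal methylene carbon C2. At the other end of the triple bond, C5 carries a methyl group.

B: On the right, C2 is a methylene group between C5 and the aldehyde carbon C7. C6, C3 and C5 now form a chain of cumulated double bonds. The hydrogen and the ring stay on C6, and the methyl group stays on C5.

A: Reading the two sides against each other, C2-C5 forms and O1-C6 breaks. C7-O1 rises to a double bond, C2-C7 drops to a single bond, and C6-C3 rises to a double bond. C3-C5 is drawn triple on the left and double on the right.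

B: What class does the drawing place this step in?

A: As drawn, from left to right, this step is a propargyl Claisen-type [3,3]-sigmatropic rearrangement to an allene. In the computed transition state, the group on the carbon losing its bond to oxygen is pseudo-axial: seen along the breaking bond, it lies nearer than that carbon's hydrogen to the carbon beyond the oxygen; the pseudo-equatorial arrangement was not computed, so this barrier is that of the pseudo-axial arrangement alone and is not shown to be the reaction's lowest.

B: At the transition state the reacting atoms form a ring of six atoms: O1, C7, C2, C5, C3 and C6. Before any number, give me the conventions.

A: The bond orders are of Wiberg's kind, in the IAO basis and the charges are IAO charges. The level is B3LYP-D3(BJ)/def2-SVP in the gas phase and the energies are given in electronic energy, unless something else is named; a barrier is counted from the minimum at the reactant end of the path.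

B: Then follow the two drawn changes. Look at the distance from C2 to C5 and at the bond from O1 to C6.

A: 26% into the stretch of the path in which the bonds change, the electronic energy at B3LYP-D3(BJ)/def2-SVP in the gas phase stands at 21.0 kcal/mol above the minimum at the reactant end of the path; C2-C5 is 2.60 Å long (bond order 0.11), O1-C6 is 1.81 Å long (0.56).

B: Where does the transition state lie?

A: The transition state lies at 39% of the stretch of the path in which the bonds change. Judged by how far the bond changes have come at the transition state, 40% on average (under 40% early, over 60% late), the transition state is central; the per cent of the stretch says where it lies on the way, which is another measure.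

B: How high does it stand?

A: The calculation gives a barrier in electronic energy above the minimum at the reactant end of the path at B3LYP-D3(BJ)/def2-SVP in the gas phase that comes to 22.8 kcal/mol. Beside it stands a barrier in electronic energy above the minimum at the reactant end of the path at ωB97M-V/def2-TZVP//B3LYP-D3(BJ)/def2-SVP in the gas phase that comes to 30.3 kcal/mol.

B: Do C2-C5 and O1-C6 change together or one after the other?

A: Along the path C2-C5 lags behind O1-C6. O1-C6 is half changed at 33% of the stretch of the path in which the bonds change, and C2-C5 is half changed at 61% of that stretch. The path has a single stage.

B: Now look again at C2-C5 and O1-C6.

A: 75% into the stretch of the path in which the bonds change, the electronic energy at B3LYP-D3(BJ)/def2-SVP in the gas phase stands at 8.8 kcal/mol above the minimum at the reactant end of the path; C2-C5 is 1.96 Å long (bond order 0.68), O1-C6 is 2.27 Å long (0.09). At 75% of that stretch the path is not yet at its end: the energy there lies 33.7 kcal/mol above the minimum at the product end of the path. The step has a reaction energy of -24.9 kcal/mol in electronic energy between the minima at the two ends of the path at B3LYP-D3(BJ)/def2-SVP in the gas phase.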